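In `[H]/N=[CH:6]\[O:8][CH:5]1C[CH2:2]1>>[H]/N=[CH:6]\[CH2:2]C[CH:5]=[O:8]`, C2-C6 has to be made, C5-C2 and C6-O8 have to be broken, and C5-O8 rises to a double bond. In this step, as in every member of its class, a carbon-carbon bond forms, a carbon-carbon bond breaks, a carbon-oxygen bond breaks and a carbon-oxygen single bond becomes a double bond; the members are steps that start from one molecule, all from two public data sets and recomputed here. The sorting looks at the changing bonds and at which of them share an atom, at nothing beyond in the molecule; the members hold up to 10 non-hydrogen atoms. The reactant holds six non-hydrogen atoms: one nitrogen, one oxygen and four carbons. Three of the carbons make up a three-membered ring. Ring atom C5 bears one hydrogen and the oxygen O8, ring atom C2 is a methylene carbon, and the third ring atom is an unlabelled methylene carbon. Outside the ring, O8 is bonded to C6, which bears one hydrogen and a double bond to the nitrogen, and that nitrogen carries one hydrogen. C5-C2 is one of the three ring bonds, and C6-O8 is the sole link between the ring and the carbon-nitrogen double bond. At the saddle point the reacting atoms C2, C5, O8 and C6 form a ring of four atoms. The product has no ring: it is an open chain of four carbons in which the new C2-C6 bond joins the methylene carbon C2 to C6, and C5 bears one hydrogen and a double bond to O8, an aldehyde end. In this class one molecule passes through the saddle point; level, geometries and harmonic frequencies: B3LYP-D3(BJ)/def2-SVP, gas phase; both barriers count from the minimum at the reactant end of the path. A barrier with zero-point energy is the electronic barrier plus the change in the energy that vibrations retain at absolute zero. For this step the calculation gives 77.0 kcal/mol in electronic energy and 73.8 kcal/mol with zero-point energy: its correction is -3.2 kcal/mol. In the 101 steps counted for this class the median correction is -3.2 kcal/mol, four in five from -4.4 kcal/mol to -2.2 kcal/mol; this step's correction lies inside that range. On a further step of the class take 3.2 kcal/mol off the electronic barrier and keep a margin of 1.2 kcal/mol: that held in at least four of five counted steps. On this step the rule predicts 73.8 kcal/mol, the calculation finds 73.8 kcal/mol, 0.0 kcal/mol away, inside the margin.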